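Exam question: work through the step `c1ccc(-[c:4]2nc[cH:9][n:7][n:3]2)cc1.[CH:1]#[CH:6]>>c1ccc(-[c:4]2nc[cH:9][cH:6][cH:1]2)cc1.[N:7]#[N:3]` from the drawn structures to its barrier and its reaction energy.

Partner A is `c1ccc(-[c:4]2nc[cH:9][n:7][n:3]2)cc1`, which bears N3, C4, N7 and C9, and partner B is `[CH:1]#[CH:6]`, which bears C1 and C6. The ring of partner A holds six atoms: C4, a second nitrogen, a ring carbon bearing hydrogen, C9, N7 and N3. The phenyl group sits on C4, which is bonded to N3. C9 carries a hydrogen and is bonded to N7, and N7 is bonded to N3. In partner B, C1 and C6 each carry one hydrogen and share a triple bond. No group beyond hydrogen stands on C1, C6 or C9.

Two bonds form, C4-C1 and C9-C6, and two break, C4-N3 and N7-C9. N3 and N7 leave as `N#N`, and C1 and C6 take their place in the ring of `c1ccc(-c2ccccn2)cc1`. As drawn, from left to right, this step is a Diels-Alder reaction of a triazine or pyridazine with an alkyne in which dinitrogen leaves in the same kinetic step. From the saddle point the path followed at this level leads down to the aromatic ring and dinitrogen and passes the bicyclic adduct's geometry without stopping at a minimum. Throughout, by bond order is meant the Wiberg bond order in the IAO basis, by charge the IAO charge, at B3LYP-D3(BJ)/def2-SVP.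

What remains open is how these four bonds share the event. How long is each one at the saddle point, and do the members of each pair match? The saddle point shows 2.22 Å for C4-C1 and 2.07 Å for C9-C6 and 1.39 Å for C4-N3 and 1.39 Å for N7-C9 at the transition state. For the two bonds that break, the starting values are C4-N3 at 1.34 Å at the reactant end of the path and N7-C9 at 1.33 Å. The new bonds end as C4-C1 at 1.41 Å at the product end of the path and C9-C6 at 1.40 Å.

How far has each bond come? C4-C1 stands at 23% of its change in bond order at the transition state, and C9-C6 stands at 28% of its change in bond order. C4-N3 stands at 15% of its change in bond order, and N7-C9 stands at 17% of its change in bond order. Within each pair, at the transition state, C9-C6 and C4-C1 are about equally far along, and N7-C9 and C4-N3 are about equally far along at the transition state.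

Where does the saddle point lie between the two ends? The four forming and breaking bonds have made 21% of their change in bond order on average at the transition state, and this is an early transition state. The calculation gives a synchronicity of 0.84 at the transition state.

Which bonds move first along the path? Along the path C4-C1 changes before C4-N3, and along the path N7-C9 lags behind C9-C6. Along the path N7-C9 and C4-N3 change together. The path runs in two stages through a single transition state, with no minimum between them.

Which partner gives electrons? Partner B has given up 0.05 e of charge at the transition state, and partner A has taken up 0.05 e of charge at the transition state.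

Turning to energy, energies are given in electronic energy at ωB97M-V/def2-TZVP//B3LYP-D3(BJ)/def2-SVP in the gas phase and a barrier is counted from the complex of the two partners, unless something else is named. What does it cost to bend each partner into shape? The electronic distortion energy of partner B at B3LYP-D3(BJ)/def2-SVP in the gas phase, 11.2 kcal/mol, is smaller than that of partner A, 22.2 kcal/mol. Against that cost the two partners meet with an electronic interaction energy of -12.8 kcal/mol between the two distorted partners at the transition state at B3LYP-D3(BJ)/def2-SVP in the gas phase.

How high is the climb from the complex? The computed answer is a barrier of 26.6 kcal/mol at ωB97M-V/def2-TZVP//B3LYP-D3(BJ)/def2-SVP in the gas phase, in electronic energy, above the complex of the two partners.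

Where does the step end? The calculation arrives at a reaction energy of -99.7 kcal/mol at ωB97M-V/def2-TZVP//B3LYP-D3(BJ)/def2-SVP in the gas phase, in electronic energy, between the minima at the two ends of the path.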